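Reading the drawing for what sits at the reacting atoms: `[O:4]=[CH2:6].[H]/N=[C:5]1\NN[C:8]1(C)[OH:9]>>[H]/N=[C:5](\NN[C:8](C)=[O:9])[CH2:6][OH:4]`. C8 carries a methyl group, a hydroxyl group (O9 with H9) and a ring nitrogen, while its neighbour C5 carries an imine nitrogen with its hydrogen and the other ring nitrogen. What changes in this step is this: a carbon-carbon bond forms, a hydrogen-oxygen bond forms, a carbon-carbon bond breaks, a hydrogen-oxygen bond breaks, a carbon-oxygen single bond becomes a double bond and a carbon-oxygen double bond becomes a single bond; the class of this step holds steps that start from two molecules, taken from a public data set and computed anew, that share one pattern of such changes with it. The sorting looks at the changing bonds and at which of them share an atom, at nothing beyond in the molecules; the members hold up to 10 non-hydrogen atoms.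

The small molecule is formaldehyde, with O4 as its oxygen and C6 as its carbon, which bears two hydrogens. The other molecule is a four-membered ring made of C5, C8 and two adjacent nitrogens, each with one hydrogen. C8-C5 is the ring's one carbon-carbon bond; it breaks, and the ring opens. C6-C5 forms, joining the formaldehyde carbon to the imine carbon. H9 changes partners: O9-H9 breaks and O4-H9 forms. C8-O9 rises to a double bond and C6-O4 drops to a single bond. At the saddle point the reacting atoms form a ring of six atoms. The product is an open chain: C5 bears a hydroxymethyl group, its imine nitrogen and one end of the nitrogen-nitrogen link, and C8 is a carbonyl carbon bearing the methyl group and the other end of that link.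

Geometries from B3LYP-D3(BJ)/def2-SVP; on them electronic energies in the gas phase, barriers from the separated molecules. At B3LYP/def2-SVP this step's barrier is 22.5 kcal/mol, at B3LYP-D3(BJ)/def2-SVP 16.7 kcal/mol: a move by -5.8 kcal/mol. Of its class 119 steps are computed alike: for them that move has a median of -6.4 kcal/mol, and eight of ten lie between -8.1 kcal/mol and -5.0 kcal/mol: this step lies inside that span. The rule to carry over to a next step of this class computed alike: barrier at B3LYP/def2-SVP plus the class's median gives the barrier at B3LYP-D3(BJ)/def2-SVP, within 1.7 kcal/mol for eight of ten or more of the steps counted. With nothing added this step's barriers at B3LYP/def2-SVP and at B3LYP-D3(BJ)/def2-SVP lie 5.8 kcal/mol apart; the class's median added gives a sum of 16.1 kcal/mol, 0.6 kcal/mol away: within the allowance. This step belongs to the 119 steps counted.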